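Which number is the barrier of this step, when one saddle point can be quoted in so many ways?

Start with the drawing: `C1COC([CH2:9][OH:1])O1.C1C[C:5](=[O:8])C1>>C1COC([CH:9]=[O:1])O1.C1C[CH:5]([OH:8])C1`. C9 carries the hydroxyl oxygen O1, which holds H1, and it also carries H9. Its carbon neighbour stands between the two oxygens of a five-membered ring. C5 is a carbonyl carbon in a four-membered ring, double-bonded to O8. On the drawing, H9-C9 and O1-H1 break, while H9-C5 and H1-O8 form. C9-O1 rises to a double bond and C5-O8 drops to a single bond.

The step drawn here, read from left to right, is an uncatalysed transfer of two hydrogens from an alcohol to a carbonyl group.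

Before any calculation, what would one expect from these structures? The forecaster reasoned that C9 would give up H9 unwillingly and that C5 would be a weak acceptor with no acid or metal at hand. It judged that two hydrogens partly bonded at once in a cyclic arrangement would add to the cost. It thought the ring carbon next to C9 would make H9 slightly less willing to leave. It thought the four-membered ring at C5 would give a little help.

For the overall energy, the forecaster reasoned that turning a primary alcohol into an aldehyde while reducing a ketone would normally cost a little. It argued that two alkyl groups should stabilise a ketone carbonyl better than one stabilises an aldehyde carbonyl. It expected the four-membered ring to pull the other way on reduction at C5. It concluded that these effects should come close to balancing.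

Now we need an energy, and first its terms: unless the sentence names something else, read every energy as electronic energy at ωB97M-V/def2-TZVP on geometries from B3LYP-D3(BJ)/def2-SVP in the gas phase and every barrier as measured from the separated molecules. The calculation finds a barrier of 33.2 kcal/mol in electronic energy above the separated molecules at ωB97M-V/def2-TZVP//B3LYP-D3(BJ)/def2-SVP in the gas phase. As to the height, the blind forecast of 38.0 kcal/mol for the barrier in electronic energy above the separated molecules at ωB97M-V/def2-TZVP//B3LYP-D3(BJ)/def2-SVP in the gas phase proved 4.8 kcal/mol too high.

Now change the kind of energy for the same saddle point. With zero-point energy, the step has a barrier of 30.7 kcal/mol in electronic energy with zero-point energy above the separated molecules at ωB97M-V/def2-TZVP//B3LYP-D3(BJ)/def2-SVP in the gas phase. The enthalpy of activation is the difference in enthalpy between the transition state and the reactants, with zero-point and thermal energy included. Here it stands as a barrier of 29.8 kcal/mol in enthalpy above the separated molecules at ωB97M-V/def2-TZVP//B3LYP-D3(BJ)/def2-SVP in the gas phase. Free energy brings a barrier of 44.2 kcal/mol in free energy (harmonic, 1 atm) above the separated molecules at ωB97M-V/def2-TZVP//B3LYP-D3(BJ)/def2-SVP in the gas phase. Treating the low modes differently gives a barrier of 44.1 kcal/mol in free energy (low modes after Grimme, 1 atm) above the separated molecules at ωB97M-V/def2-TZVP//B3LYP-D3(BJ)/def2-SVP in the gas phase. The other standard state gives a barrier of 42.3 kcal/mol in free energy (harmonic, 1 M) above the separated molecules at ωB97M-V/def2-TZVP//B3LYP-D3(BJ)/def2-SVP in the gas phase. With both of these choices, the answer reads as a barrier of 42.2 kcal/mol in free energy (low modes after Grimme, 1 M) above the separated molecules at ωB97M-V/def2-TZVP//B3LYP-D3(BJ)/def2-SVP in the gas phase.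

Now hold the geometries and change the method. With the saddle point and the minima on both sides kept as optimised at B3LYP-D3(BJ)/def2-SVP, the barrier in electronic energy above the separated molecules in the gas phase comes to 24.6 kcal/mol at B3LYP-D3(BJ)/def2-SVP, 29.7 kcal/mol at B3LYP-D3(BJ)/def2-TZVP, 32.8 kcal/mol at M06-2X/6-311+G(d,p), 32.5 kcal/mol at ωB97X-D/def2-TZVP and 33.2 kcal/mol at ωB97M-V/def2-TZVP. Set against the geometry's own level, going from B3LYP-D3(BJ)/def2-SVP to B3LYP-D3(BJ)/def2-TZVP//B3LYP-D3(BJ)/def2-SVP, in electronic energy in the gas phase, raises the barrier, counted from the separated molecules, by 5.1 kcal/mol. In the same comparison, going from B3LYP-D3(BJ)/def2-SVP to M06-2X/6-311+G(d,p)//B3LYP-D3(BJ)/def2-SVP, in electronic energy in the gas phase, raises the barrier, counted from the separated molecules, by 8.2 kcal/mol. The third comparison is this: going from B3LYP-D3(BJ)/def2-SVP to ωB97X-D/def2-TZVP//B3LYP-D3(BJ)/def2-SVP, in electronic energy in the gas phase, raises the barrier, counted from the separated molecules, by 7.9 kcal/mol.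

Two continuum models of each of two solvents come last. Going from the gas phase to a conductor-like polarizable continuum model of acetonitrile at B3LYP-D3(BJ)/def2-SVP, in electronic energy, raises the barrier, counted from the separated molecules, by 2.1 kcal/mol, and going from the gas phase to the SMD (solvation model based on density) continuum model of acetonitrile at B3LYP-D3(BJ)/def2-SVP, in electronic energy, raises the barrier, counted from the separated molecules, by 1.8 kcal/mol. For the second solvent, going from the gas phase to a conductor-like polarizable continuum model of toluene at B3LYP-D3(BJ)/def2-SVP, in electronic energy, raises the barrier, counted from the separated molecules, by 1.2 kcal/mol, and going from the gas phase to the SMD (solvation model based on density) continuum model of toluene at B3LYP-D3(BJ)/def2-SVP, in electronic energy, raises the barrier, counted from the separated molecules, by 1.5 kcal/mol.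

That leaves where the step leads. The step shows a reaction energy that comes to 10.3 kcal/mol in electronic energy between the minima at the two ends of the path at B3LYP-D3(BJ)/def2-SVP in the gas phase. It also shows a reaction energy that comes to 10.7 kcal/mol in electronic energy between the minima at the two ends of the path at ωB97M-V/def2-TZVP//B3LYP-D3(BJ)/def2-SVP in the gas phase. Then comes a reaction energy that comes to 10.2 kcal/mol in electronic energy between the separate, relaxed molecules of the two sides at ωB97M-V/def2-TZVP//B3LYP-D3(BJ)/def2-SVP in the gas phase. The blind forecast of 1.0 kcal/mol for the reaction energy in electronic energy between the separate, relaxed molecules of the two sides at ωB97M-V/def2-TZVP//B3LYP-D3(BJ)/def2-SVP in the gas phase proved 9.2 kcal/mol too low.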